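In `OC(O[CH2:8]O)[CH:1]=[O:9]` the aldehyde group, with C1 double-bonded to O9, sits on a carbon that bears a hydroxyl group and an ether oxygen; that oxygen is bonded to C8, which bears a hydroxyl group and two hydrogens, one of them H8. Its heavy atoms are three carbons and four oxygens, in an open chain with no ring. The step as drawn is `OC(O[CH2:8]O)[CH:1]=[O:9]>>OC1O[CH:8](O)[CH:1]1[OH:9]`. Steps of two public data sets, computed anew, with the same pattern of forming, breaking and order-changing bonds between the same elements make up its class. C1 and C8 are unbonded in the reactant; two atoms stand between them along the chain, the hydroxyl-bearing carbon and the ether oxygen. C1 carries one hydrogen and O9; C8 carries two oxygens, the ether oxygen and its hydroxyl oxygen. The only double bond drawn in the reactant is C1-O9. Two bonds form, C8-C1 and O9-H8, and one breaks, C8-H8, while C1-O9 drops to a single bond. H8 therefore leaves carbon for oxygen, and C8 exchanges that hydrogen for a bond to C1. At the saddle point the reacting atoms C8, C1, O9 and H8 form a ring of four atoms. The carbon between C1 and the ether oxygen takes part in none of these changes and keeps its hydroxyl group and its hydrogen. The product `OC1O[CH:8](O)[CH:1]1[OH:9]` has a new four-membered ring of three carbons and one oxygen, and each of the three ring carbons bears a hydroxyl group. C1 now bears O9 as a hydroxyl group with the former H8, and C8 bears one hydrogen. Gas phase, electronic energies, barriers from the minimum at the reactant end of the path; the geometries come from B3LYP-D3(BJ)/def2-SVP. +0.1 kcal/mol: by so much this step's barrier moves from B3LYP/def2-SVP, 87.2 kcal/mol, to B3LYP-D3(BJ)/def2-SVP, 87.3 kcal/mol. Its class, 95 steps computed alike, has a median of -0.5 kcal/mol for that change, with eight of ten from -1.4 kcal/mol to 0.0 kcal/mol: this step lies over the upper end of that span. The class's median move, -0.5 kcal/mol, is small: what counts on a next step of this class computed alike is the allowance: the barrier at B3LYP/def2-SVP with the median added came within 0.9 kcal/mol of the barrier at B3LYP-D3(BJ)/def2-SVP in eight of ten or more of these steps. On this step itself 87.2 kcal/mol with the median added gives 86.7 kcal/mol, 0.6 kcal/mol from the 87.3 kcal/mol at B3LYP-D3(BJ)/def2-SVP: within that allowance; that allowance is the span's longer side: a step can lie beyond the nearer end of the span and within the allowance; with nothing added the two barriers lie 0.1 kcal/mol apart; this step is itself among the 95 steps counted.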